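You asked what this rhodium complex does next, and the way in is to begin with the groups that sit next to the metal. Here is the whole step, from its starting form to its end form. `[Rh+2:3]<-1<-2<-3<-4(<-[cH]5[cH-]1[cH]4[cH]3[cH]25)(<-[n:5]1c(cc(c2c(C)cc(C)nc21)O)-c1[cH:4]c2c(cccc2)cc1)[O:6]C(C(C)(C)C)=[O:1]>>[Rh+2:3]<-1<-2<-3<-4<-5(<-[cH]6[cH-]4[cH]1[cH]3[cH]26)([c:4]1c2c(ccc1-c1cc(c3c([n:5]51)nc(cc3C)C)O)cccc2)<-[O:6]=C(C(C)(C)C)[OH:1]` An arrow in the drawing marks a ligand atom that lends electrons to the metal, and neighbouring carbons with arrows are held side-on as one unit. At the start Rh3 holds cyclopentadienyl and pivalate. The pivalate holds the metal through O6, while its partner oxygen O1 sits on the same carbon, beside the tert-butyl group. N5 completes the set on Rh3, a ring nitrogen in a fused pair of aromatic rings that also bears a hydroxy group and methyl groups. On the carbon beside N5 hangs a naphthyl group, and C4 with its H4 belongs to that naphthyl, on the ring atom next to the carbon that joins the ring systems. The complex is a singly charged cation, computed without a counterion.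

What happens here is a metalation of an aromatic carbon by rhodium, with the proton passed to a bound carboxylate. By the drawing, Rh3-C4 and H4-O1 form, and C4-H4 breaks. Look at the end of the drawing: a new ring runs through Rh3, N5 and C4, and the pivalate has become pivalic acid, still held through O6. Both geometries and energies stem from a neural network potential named OrbMol v2.

The drawing leaves several things open, and each gets a question. Is C4 already within reach of the metal before anything happens? At the start C4 touches Rh3, though the drawing shows no bond. How far has the metal come by the time the hydrogen is in flight? Rh3-C4 runs from 2.46 Å through 2.20 Å at the saddle to 2.03 Å. Does the hydrogen leave its carbon early or late? C4-H4 is 1.09 Å in the reactant form and 1.29 Å in the transition structure. How firmly has the oxygen taken it at the top? At the saddle point H4-O1 is 1.37 Å, in the product form 0.98 Å. Does the oxygen that stays on the metal feel any of this? In the reactant form Rh3-O6 is 2.03 Å, at the transition state 2.07 Å, in the product form 2.13 Å. Does the hydrogen travel along a straight line or around a bend? The angle C4-H4-O1 measures 166° in the transition state. How does the new ring sit around the metal? The angle N5-Rh3-C4 is 77° at the saddle point and 79° in the product form, and the angle O6-Rh3-C4 measures 99° at the saddle.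

Now the energies, and how they were obtained. OrbMol v2 was fitted to ωB97M-V/def2-TZVPD; a small network trained at this level on similar steps corrected the electronic energies. Zero-point energy is not part of the electronic energies, and a hydrogen moves in this step. The scale is gas-phase electronic energy, from the starting form. The path crosses a saddle point 6.4 kcal/mol above the start. The barrier rests on one initial conformer. Which form serves as the zero? The barrier counts from the form with a free carboxylate arm, not from the chelate. And where does the path finish? The step ends 11.7 kcal/mol below its start. The product form then faces a return barrier of 18.1 kcal/mol. Only this one step of the cycle was calculated.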